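Bonds to make and break in `C1OCC1[CH2:6][OH:8]>>[H][H].C1OCC1[CH:6]=[O:8]`: H8-H6 forms, C6-H6 and O8-H8 break. The bonds that change in this step: a hydrogen-hydrogen bond forms, a carbon-hydrogen bond breaks, a hydrogen-oxygen bond breaks and a carbon-oxygen single bond becomes a double bond; the members of its class, steps that start from one molecule, drawn from two public data sets and recomputed here, share this pattern. Membership goes by the changing bonds and by which of them share an atom, not by what else the molecule bears; the largest member has 9 non-hydrogen atoms.

The one reactant, `[OH:8][CH2:6]C1COC1`, is a primary alcohol built on an oxetane, a four-membered ring of three carbons and one oxygen. The ring carbon that bears the side chain is bonded to two ring methylene carbons, and each of these is bonded to the ring oxygen. C6 is the methylene carbon of the side chain, bonded to that ring carbon, to O8 and to two hydrogens, of which H6 is the one that leaves. O8 is the hydroxyl oxygen, bonded to C6 and H8. The two departing hydrogens stand on neighbouring atoms, one on carbon and one on oxygen, and the step has no second reactant. At the saddle point the reacting atoms C6, H6, H8 and O8 form a ring of four atoms. New on the product side are `[H][H]`, the hydrogen molecule made of H6 and H8, and `[O:8]=[CH:6]C1COC1`, an aldehyde: C6 now bears one hydrogen, the ring carbon and a double bond to O8, and O8 bears C6 alone.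

On geometries from B3LYP-D3(BJ)/def2-SVP throughout: electronic energies in the gas phase, with barriers from the minimum at the reactant end of the path. The barrier of this step: 88.8 kcal/mol at B3LYP-D3(BJ)/def2-SVP; 91.0 kcal/mol at ωB97M-V/def2-TZVP; the move, +2.2 kcal/mol. The 106 steps of its class computed alike show +2.6 kcal/mol in the median for that change, eight of ten between +1.9 kcal/mol and +5.4 kcal/mol: this step lies inside that span. A median move of +2.6 kcal/mol is less than the scatter around it: the allowance counts for more than the median; take the barrier at B3LYP-D3(BJ)/def2-SVP of a next step computed alike and add the median of its class; the barrier at ωB97M-V/def2-TZVP should lie within 2.8 kcal/mol of that: it held in eight of ten or more of these steps. Taken as it is, this step's barrier at B3LYP-D3(BJ)/def2-SVP misses the one at ωB97M-V/def2-TZVP by 2.2 kcal/mol; with the median added the sum reads 91.4 kcal/mol and misses by 0.4 kcal/mol: within the allowance. The 106 steps counted include this step.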